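`CNC(=O)[C@H]1C[C@@:4]2(C)[N:1]=[CH:7][C@@H:9]1[N:2]=[N:3]2`

Two bonds have to break in this step, C4-N3 and N2-C9, and none is drawn as forming. The remaining changes are changes of bond order among atoms that stay joined: C4-N1 rises to a double bond, C9-C7 rises to a double bond, and C7-N1 drops to a single bond, while N2 and N3 leave as dinitrogen, `[N:2]#[N:3]`, with the bond between them drawn triple. The reactant, `CNC(=O)[C@H]1C[C@@:4]2(C)[N:1]=[CH:7][C@@H:9]1[N:2]=[N:3]2`, is a bridged molecule: a six-membered ring that carries a methyl group and an amide group is spanned by two nitrogen atoms. The bridge of N2 and N3 joins C4, which bears the methyl group, to C9. What remains of it is the ring `CNC(=O)[C@@H]1C=CN=C(C)C1`.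

How high is the saddle point between these structures? To which kind of energy does a quoted barrier belong, and from which minimum is it counted? Each of these has to be settled before one number can mean anything, and so a convention comes here: energies are given in electronic energy at ωB97M-V/def2-TZVP//B3LYP-D3(BJ)/def2-SVP in the gas phase, unless something else is named, and a barrier is counted from the reactant at its lowest located minimum. For the loss of dinitrogen, the calculation gives a barrier in electronic energy above the reactant at its lowest located minimum at ωB97M-V/def2-TZVP//B3LYP-D3(BJ)/def2-SVP in the gas phase that comes to 11.0 kcal/mol.

The kinds of energy can now be taken in turn, starting from that electronic figure. The next entry is a barrier in electronic energy with zero-point energy above the reactant at its lowest located minimum at ωB97M-V/def2-TZVP//B3LYP-D3(BJ)/def2-SVP in the gas phase that comes to 9.2 kcal/mol. Beside it stands a barrier in enthalpy above the reactant at its lowest located minimum at ωB97M-V/def2-TZVP//B3LYP-D3(BJ)/def2-SVP in the gas phase that comes to 9.4 kcal/mol. The free energy of activation is the difference in Gibbs free energy between the saddle point and the reactant in its standard state, the quantity that enters a rate constant. In its harmonic form, this step has a barrier in free energy (harmonic, 1 atm) above the reactant at its lowest located minimum at ωB97M-V/def2-TZVP//B3LYP-D3(BJ)/def2-SVP in the gas phase that comes to 9.0 kcal/mol. What becomes of that figure when the low modes are treated differently? The answer is a barrier in free energy (low modes after Grimme, 1 atm) above the reactant at its lowest located minimum at ωB97M-V/def2-TZVP//B3LYP-D3(BJ)/def2-SVP in the gas phase that comes to 9.0 kcal/mol. Set beside the electronic barrier, going from electronic energy to free energy (low modes after Grimme, 1 atm) at B3LYP-D3(BJ)/def2-SVP in the gas phase lowers the barrier, counted from the reactant at its lowest located minimum, by 2.0 kcal/mol. And what does the choice of standard state do? The calculation has a barrier in free energy (low modes after Grimme, 1 M) above the reactant at its lowest located minimum at ωB97M-V/def2-TZVP//B3LYP-D3(BJ)/def2-SVP in the gas phase that comes to 9.0 kcal/mol.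

There remains the starting point of the count. The reactant is a single molecule, with no second partner and no complex to consider. Its path, however, begins at a minimum of its own, and the count from that end is a barrier in electronic energy above the minimum at the reactant end of the path at ωB97M-V/def2-TZVP//B3LYP-D3(BJ)/def2-SVP in the gas phase that comes to 10.4 kcal/mol.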